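Notes to self on this step: `c1csc([C:2]#[N+:1][O-:3])c1.O=C/[CH:7]=[CH:4]/Cl>>O=C[C@@H:7]1[O:3][N:1]=[C:2](c2cccs2)[C@H:4]1Cl`. Partner A is `[O-:3][N+:1]#[C:2]c1cccs1`, which bears N1, C2 and O3, and partner B is `O=C/[CH:7]=[CH:4]/Cl`, which bears C4 and C7. C2 carries a thiophene ring and is triply bonded to N1. N1 carries the positive formal charge, and O3, bonded to it, carries the negative one. On the other molecule, C4 carries a chlorine atom and C7 carries the aldehyde group, with a double bond joining C4 and C7.

As drawn, from left to right, this step is a 1,3-dipolar cycloaddition of a nitrile oxide to an alkene.

Two bonds must form: C2-C4 and O3-C7. C4-C7 drops to a single bond. C2-N1 is drawn as a double bond in the product. The product has a five-membered ring. Open points: how far has each new bond come at the transition state, which partner gives electrons, what does bending each partner cost, how high is the barrier, and where does the step end?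

The optimised saddle point has a single imaginary frequency of 433i cm-1 and shows C2-C4 at 2.10 Å and O3-C7 at 2.30 Å at the transition state. By bond order is meant the Wiberg bond order in the IAO basis, by charge the IAO charge, at B3LYP-D3(BJ)/def2-SVP. How far have the new bonds come? In the calculation, C2-C4 has made 36% of its change in bond order at the transition state, and O3-C7 has made 23% of its change in bond order. And the bonds already present in the partners? The structure has C2-N1 with a bond order of 1.99, C4-C7 with a bond order of 1.51 and O3-N1 with a bond order of 1.42. Where does this put the saddle point on the path? The transition state is early, and the path has a single stage.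

Now the electrons, with the orbitals to start: the gap from the HOMO of partner A to the LUMO of partner B at B3LYP-D3(BJ)/def2-SVP, 4.1 eV, is smaller than the gap from the HOMO of partner B to the LUMO of partner A at B3LYP-D3(BJ)/def2-SVP, 5.6 eV. As for the charge itself, partner A has given up 0.05 e of charge at the transition state, and partner B has taken up 0.05 e of charge at the transition state.

Next come the energies. Here the level is ωB97M-V/def2-TZVP//B3LYP-D3(BJ)/def2-SVP in the gas phase, energies are told in electronic energy and a barrier is measured from the complex of the two partners, save where something else is named. What does the bending cost each partner? Computed for the two distorted geometries, the electronic distortion energy of partner B at B3LYP-D3(BJ)/def2-SVP in the gas phase, 7.2 kcal/mol, is smaller than that of partner A, 19.7 kcal/mol. How high is the climb over the saddle point? The calculation gives a barrier of 17.4 kcal/mol at ωB97M-V/def2-TZVP//B3LYP-D3(BJ)/def2-SVP in the gas phase, in electronic energy, above the complex of the two partners. The step ends with a reaction energy of -41.7 kcal/mol at ωB97M-V/def2-TZVP//B3LYP-D3(BJ)/def2-SVP in the gas phase, in electronic energy, between the minima at the two ends of the path.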